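The bonds to be made and changed can be read from the reaction as drawn, `O=[C:4]=[CH:2]F.FC(F)C[CH:3]=[O:8]>>O=[C:4]1[C@@H:2](F)[C@@H:3](CC(F)F)[O:8]1`. C2-C3 forms and C4-O8 forms. C2-C4 drops to a single bond, and C3-O8 drops to a single bond. In `O=[C:4]=[CH:2]F`, C2 carries the fluorine and C4 carries the oxygen that stays outside the new ring. In `[O:8]=[CH:3]CC(F)F`, C3 is the aldehyde carbon, O8 is its oxygen, and the difluoroethyl chain hangs on C3. The product is `O=[C:4]1[O:8][C@H:3](CC(F)F)[C@@H:2]1F`, with a four-membered ring. The ring runs from C4 through C2 and C3 to O8 and back to C4.

The step drawn here, read from left to right, is a [2+2] cycloaddition of a ketene with a carbonyl compound to a beta-lactone.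

How high is the barrier of this step, and what does that one word mean here? From where is it counted, at which level, and in which medium? Barriers are counted from the separated molecules; unless something else is named they are given in electronic energy, in the gas phase, at ωB97M-V/def2-TZVP//B3LYP-D3(BJ)/def2-SVP. For this step the calculation gives a barrier in electronic energy above the separated molecules at ωB97M-V/def2-TZVP//B3LYP-D3(BJ)/def2-SVP in the gas phase that comes to 11.9 kcal/mol.

Is that the only starting point on offer? The two molecules meet at a minimum on the path ahead of the saddle point, and a count can begin there as well. What does the saddle point stand at from that minimum? It carries a barrier in electronic energy above the complex of the two partners at ωB97M-V/def2-TZVP//B3LYP-D3(BJ)/def2-SVP in the gas phase that comes to 16.9 kcal/mol.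

How far apart do the two starting points lie? Counted from the complex of the two partners the barrier in electronic energy at B3LYP-D3(BJ)/def2-SVP in the gas phase is 6.6 kcal/mol higher than counted from the separated molecules. Keep basis-set superposition in mind: with a double-zeta basis, partners that sit close use each other's basis functions, so the complex and the saddle point both come out a few kcal/mol too low relative to the separated molecules.

What happens when the geometries stay as they are and only the method for the energy changes? With the saddle point and the minima on both sides kept as optimised at B3LYP-D3(BJ)/def2-SVP, the barrier in electronic energy above the separated molecules in the gas phase comes to 8.1 kcal/mol at B3LYP-D3(BJ)/def2-SVP, 7.9 kcal/mol at PBE0-D3(BJ)/def2-TZVP, 14.0 kcal/mol at ωB97X-D/6-311+G(d,p) and 11.9 kcal/mol at ωB97M-V/def2-TZVP.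

How far does each change move the number? Going from B3LYP-D3(BJ)/def2-SVP to PBE0-D3(BJ)/def2-TZVP//B3LYP-D3(BJ)/def2-SVP, in electronic energy in the gas phase, moves the barrier, counted from the separated molecules, by 0.2 kcal/mol, which counts as about the same. Next, going from B3LYP-D3(BJ)/def2-SVP to ωB97X-D/6-311+G(d,p)//B3LYP-D3(BJ)/def2-SVP, in electronic energy in the gas phase, raises the barrier, counted from the separated molecules, by 5.9 kcal/mol.

What does a continuum around the molecules do to the barrier? The calculation holds three such changes of medium. Going from the gas phase to a conductor-like polarizable continuum model of toluene at B3LYP-D3(BJ)/def2-SVP, in electronic energy, raises the barrier, counted from the separated molecules, by 1.1 kcal/mol. Beside that, going from the gas phase to the SMD (solvation model based on density) continuum model of toluene at B3LYP-D3(BJ)/def2-SVP, in electronic energy, moves the barrier, counted from the separated molecules, by 0.5 kcal/mol, which counts as about the same. Finally, going from the gas phase to a conductor-like polarizable continuum model of acetonitrile at B3LYP-D3(BJ)/def2-SVP, in electronic energy, raises the barrier, counted from the separated molecules, by 2.0 kcal/mol.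

Where does the step lead? The path ends at the four-membered ring, and the calculation arrives at a reaction energy in electronic energy between the minima at the two ends of the path at ωB97M-V/def2-TZVP//B3LYP-D3(BJ)/def2-SVP in the gas phase that comes to -40.7 kcal/mol. Beside it stands a reaction energy in electronic energy between the minima at the two ends of the path at B3LYP-D3(BJ)/def2-SVP in the gas phase that comes to -38.8 kcal/mol.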